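A: Here is the step: `c1(Cl)c(cccc1C(N(c1ncc(c[c:9]1)CN1CCCC[C@H]1C(O)=O)C[CH:7]=[CH2:2])=O)-c1ccccc1>>c1cc(C(=O)N2C[C@H:7]([CH2:2])[c:9]3cc(cnc23)CN2[C@H](C(O)=O)CCCC2)c(Cl)c(c1)-c1ccccc1`. C7-C9 is the one bond that forms, and none breaks. C2-C7 drops to a single bond.

B: What sits on those atoms?

A: C9 is the radical carbon of the pyridine ring, bonded to the ring carbon that bears the amide nitrogen. C7 is the inner alkene carbon, joined through one methylene to that nitrogen. C2 is the terminal methylene, and in the product it carries the unpaired electron.

B: What does the new ring contain?

A: C7, C9, the methylene, the amide nitrogen and the ring carbon that bears it.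

A: The change drawn is an attack of an aryl radical on an allyl group that closes a five-membered ring.

B: How far apart are C7 and C9 at the saddle point, and how much has C2-C7 changed there?

A: The reactant has C2-C7 measuring 1.32 Å in the path's first minimum. The transition state has a C7-C9 length of 2.31 Å at the saddle and a C2-C7 distance of 1.34 Å in the transition state. The product has C7-C9 at 1.51 Å in the path's last minimum and a C2-C7 distance of 1.48 Å at the product end of the path.

B: How large is the barrier?

A: The neural network potential OrbMol v2 produced the coordinates and energies. The zero is the starting minimum, with gas-phase electronic energy. The ring closure faces a 2.3 kcal/mol barrier. The path was traced from a single initial conformer.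

B: And where does the step finish?

A: For the closure the calculation finds a reaction energy that comes to -36.0 kcal/mol between the two end minima. The potential was fitted to ωB97M-V/def2-TZVPD.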